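`CC[C:7]1=[C:6](C)[C@H:10]2[N:9]=[N:2][C@:3]1(C)[N:8]=[N:4]2`

What sits at the two bridgehead carbons of this cage, and what stands next to them? You can read it off the drawing: C3 carries a methyl group and its neighbour C7 an ethyl group, while C10 carries a hydrogen and its neighbour C6 a methyl group. Here is the reaction as drawn: `CC[C:7]1=[C:6](C)[C@H:10]2[N:9]=[N:2][C@:3]1(C)[N:8]=[N:4]2>>CC[c:7]1[c:3](C)[n:2][n:9][cH:10][c:6]1C.[N:4]#[N:8]`. The step drawn here, read from left to right, is a retro-Diels-Alder loss of dinitrogen from the bicyclic adduct of an azine and an alkyne. What is the one molecule on the left? You have `CC[C:7]1=[C:6](C)[C@H:10]2[N:9]=[N:2][C@:3]1(C)[N:8]=[N:4]2`, in which three bridges of two atoms each join C3 and C10: the carbons C7 and C6, the nitrogens N2 and N9, and the nitrogens N8 and N4. What stands on the right? One product is `CC[c:7]1[c:6](C)[cH:10][n:9][n:2][c:3]1C`, a six-membered ring of four carbons and two adjacent nitrogens. The other is dinitrogen, `[N:4]#[N:8]`. Which bonds are gone? C3-N8 breaks, and N4-C10 breaks. And what is new? No pair of atoms unbonded in the reactant is joined, and N8-N4 rises to a triple bond. Inside the product's ring every bond is drawn alike; in the reactant, N9-N2 and C7-C6 are double, while C3-N2, C3-C7, C10-N9 and C10-C6 are single.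

Everything here is at B3LYP-D3(BJ)/def2-SVP in the gas phase, the geometries and harmonic frequencies too; a reaction energy here is the product side's energy less the reactant side's, taken between the separate, relaxed molecules of the two sides; the class is one in which one molecule becomes two; free energies are for ideal gases at 298.15 K, each species at 1 atm. A correction of -13.1 kcal/mol leads from this step's reaction energy of -59.0 kcal/mol in electronic energy to -72.1 kcal/mol in free energy. By itself the entropy term is -12.2 kcal/mol: each of the two products has translation and rotation of its own, where the one reactant had a single share; the rest of the correction, -0.9 kcal/mol, is zero-point energy and thermal enthalpy. Over all 8,144 computed steps in which one molecule becomes two, whatever their class, none larger than 24 non-hydrogen atoms, -15.1 kcal/mol is the median correction, and from -17.1 kcal/mol to -13.3 kcal/mol lie four in five; so a step of no known class is estimated by its electronic reaction energy less 15.1 kcal/mol, with 2.0 kcal/mol as the margin. That margin comes from the steps counted, most of which lose a small molecule, and does not hold for every class: many steps that split a molecule take off about 18 kcal/mol. -13.4 kcal/mol is the median correction of 44 counted steps of this one class; four in five of them lie from -14.2 kcal/mol to -13.1 kcal/mol; this step lies at the upper end of that range. The finer rule puts the reaction energy in free energy of a further step of the class at its electronic reaction energy less 13.4 kcal/mol, margin 0.8 kcal/mol, as far as that range reaches from the median; what the margin covers is the correction's spread, not the error of a reaction energy. The coarser rule, worked on this step, gives -74.1 kcal/mol where the calculation has -72.1 kcal/mol: 2.0 kcal/mol apart, inside the coarser rule's margin of 2.0 kcal/mol. The class's rule, worked likewise: -59.0 kcal/mol less 13.4 kcal/mol gives -72.4 kcal/mol, 0.3 kcal/mol from the computed -72.1 kcal/mol, inside the class's margin of 0.8 kcal/mol; the nearer estimate is the class's.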